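`CCC[C:8](COC)=[O+:9][BH-:3](C)C`

In the reactant, C8 carries a propyl group and a methoxymethyl group and is doubly bonded to O9, which bears a formal positive charge. O9 is also bonded to B3, which bears a formal negative charge, two methyl groups and H3. The reaction as drawn is `CCC[C:8](COC)=[O+:9][BH-:3](C)C>>CCC[C@@H:8](COC)[O:9][B:3](C)C`. As drawn, from left to right, this step is a hydride shift from boron to carbon in the Lewis adduct of a borane and a carbonyl compound. In the drawing, the new bond H3-C8 forms and B3-H3 breaks, while C8-O9 drops to a single bond. The product carries no formal charges.

From these structures, the forecaster reasoned that the hydride stood close to C8. It also reasoned that the charge-separated reactant lay high in energy. Both features should ease the shift. The forecaster expected the bending of the boron-hydrogen bond toward C8 to cost something. For the overall step, the forecaster expected a strongly downhill reaction. It reasoned that a weak boron-hydrogen bond and a carbon-oxygen double bond would be replaced by stronger bonds. The neutral product should gain a carbon-hydrogen bond and a carbon-oxygen single bond (the forecaster also counted a boron-oxygen single bond as gained, but that bond is in fact already in the reactant and only changes from dative to covalent). The forecaster expected the alkyl groups on boron and on C8 to temper this slightly.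

What follows is electronic energy at ωB97M-V/def2-TZVP on geometries from B3LYP-D3(BJ)/def2-SVP in the gas phase, with each barrier counted from the reactant at its lowest located minimum, wherever nothing else is named. The calculation finds a barrier of 12.8 kcal/mol in electronic energy above the reactant at its lowest located minimum at ωB97M-V/def2-TZVP//B3LYP-D3(BJ)/def2-SVP in the gas phase. The blind forecast of 11.0 kcal/mol for the barrier in electronic energy above the reactant at its lowest located minimum at ωB97M-V/def2-TZVP//B3LYP-D3(BJ)/def2-SVP in the gas phase lies 1.8 kcal/mol under the calculated value and counts as a hit.

Zero-point energy is the vibrational energy that a molecule keeps even in its lowest vibrational state. With that term included, the saddle point stands at a barrier of 12.6 kcal/mol in electronic energy with zero-point energy above the reactant at its lowest located minimum at ωB97M-V/def2-TZVP//B3LYP-D3(BJ)/def2-SVP in the gas phase. Enthalpy gives a barrier of 12.1 kcal/mol in enthalpy above the reactant at its lowest located minimum at ωB97M-V/def2-TZVP//B3LYP-D3(BJ)/def2-SVP in the gas phase. The harmonic treatment of free energy gives a barrier of 13.6 kcal/mol in free energy (harmonic, 1 atm) above the reactant at its lowest located minimum at ωB97M-V/def2-TZVP//B3LYP-D3(BJ)/def2-SVP in the gas phase. The treatment of the low modes brings a barrier of 13.3 kcal/mol in free energy (low modes after Grimme, 1 atm) above the reactant at its lowest located minimum at ωB97M-V/def2-TZVP//B3LYP-D3(BJ)/def2-SVP in the gas phase. The change of standard state brings a barrier of 13.6 kcal/mol in free energy (harmonic, 1 M) above the reactant at its lowest located minimum at ωB97M-V/def2-TZVP//B3LYP-D3(BJ)/def2-SVP in the gas phase. With the low modes treated in the same way, the step has a barrier of 13.3 kcal/mol in free energy (low modes after Grimme, 1 M) above the reactant at its lowest located minimum at ωB97M-V/def2-TZVP//B3LYP-D3(BJ)/def2-SVP in the gas phase.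

The next question concerns the electronic energy on unchanged geometries. With the saddle point and the minima on both sides kept as optimised at B3LYP-D3(BJ)/def2-SVP, the barrier in electronic energy above the reactant at its lowest located minimum in the gas phase comes to 13.7 kcal/mol at B3LYP-D3(BJ)/def2-SVP, 16.1 kcal/mol at B3LYP/6-31G(d), 12.9 kcal/mol at M06-2X/6-31G(d), 12.8 kcal/mol at ωB97X-D/6-311+G(d,p) and 12.8 kcal/mol at ωB97M-V/def2-TZVP. Each of the other levels can then be set against the level of the geometries. Going from B3LYP-D3(BJ)/def2-SVP to B3LYP/6-31G(d)//B3LYP-D3(BJ)/def2-SVP, in electronic energy in the gas phase, raises the barrier, counted from the reactant at its lowest located minimum, by 2.4 kcal/mol. Then going from B3LYP-D3(BJ)/def2-SVP to M06-2X/6-31G(d)//B3LYP-D3(BJ)/def2-SVP, in electronic energy in the gas phase, moves the barrier, counted from the reactant at its lowest located minimum, by 0.8 kcal/mol: the two values count as about the same. Then going from B3LYP-D3(BJ)/def2-SVP to ωB97X-D/6-311+G(d,p)//B3LYP-D3(BJ)/def2-SVP, in electronic energy in the gas phase, moves the barrier, counted from the reactant at its lowest located minimum, by 0.9 kcal/mol: the two values count as about the same.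

The step leads on to the neutral product. The path closes with a reaction energy that comes to -40.5 kcal/mol in electronic energy between the minima at the two ends of the path at ωB97M-V/def2-TZVP//B3LYP-D3(BJ)/def2-SVP in the gas phase. The geometry's own level gives a reaction energy that comes to -40.3 kcal/mol in electronic energy between the minima at the two ends of the path at B3LYP-D3(BJ)/def2-SVP in the gas phase. The calculation also yields a reaction energy that comes to -41.0 kcal/mol in electronic energy between the reactant and the product, each at its lowest located minimum at ωB97M-V/def2-TZVP//B3LYP-D3(BJ)/def2-SVP in the gas phase. The blind forecast of -37.0 kcal/mol for the reaction energy in electronic energy between the reactant and the product, each at its lowest located minimum at ωB97M-V/def2-TZVP//B3LYP-D3(BJ)/def2-SVP in the gas phase lies 4.0 kcal/mol over the calculated value.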